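In the step `C[C:5]#[N+:3][CH-:6][C:8](OC(F)(F)F)=[CH2:4]>>C[C:5]1=[N:3][CH:6]=[C:8](OC(F)(F)F)[CH2:4]1`, a methyl group sits on C5, the nitrile carbon, and a trifluoromethoxy group sits on C8, the carbon bonded to the methylene end C4. The step drawn here, read from left to right, is a 1,5-electrocyclisation of a C-vinyl nitrile ylide. The reactant `[CH2:4]=[C:8]([CH-:6][N+:3]#[C:5]C)OC(F)(F)F` is an open chain running through C5, N3, C6, C8 and C4, with a formal positive charge on N3 and a formal negative charge on C6. A triple bond joins C5 and N3, and a double bond joins C8 and C4. C6 bears one hydrogen and C4 bears two. The product `C[C:5]1=[N:3][CH:6]=[C:8](OC(F)(F)F)[CH2:4]1` is a neutral five-membered ring that holds one nitrogen. The new bond is C5-C4, which joins the two ends of the chain and closes the ring. No drawn connection between two atoms is lost altogether. C5-N3 drops from a triple to a double bond, C8-C4 drops to a single bond, and C6-C8 rises to a double bond. The formal charges on N3 and C6 are gone on the product side. In this class one molecule becomes another; each reaction energy is the difference between the reactant and the product, each at its lowest located minimum: what the product side has, less what the reactant side has; a single level serves throughout, B3LYP-D3(BJ)/def2-SVP in the gas phase, for geometries and harmonic frequencies too. The correction of this step is +2.2 kcal/mol: its reaction energy is -39.0 kcal/mol in electronic energy and -36.8 kcal/mol with zero-point energy. Every vibration keeps some energy even at absolute zero, its zero-point energy; no molecule is gained or lost here, so the correction reflects stiffer or softer vibrations, not more or fewer of them. Whatever the class, over 14,077 computed steps in which one molecule becomes another, the largest with 26 non-hydrogen atoms, the median of the corrections is 0.0 kcal/mol and four in five fall between -0.9 kcal/mol and +1.8 kcal/mol; for any such step of a class not counted here the electronic reaction energy stands as the estimate; margin 1.8 kcal/mol. In this class by itself 99 steps are counted: a median correction of +1.9 kcal/mol, with four in five from +1.6 kcal/mol to +2.1 kcal/mol; this step lies over that range. To estimate the reaction energy with zero-point energy of a further step of this class, add 1.9 kcal/mol to its electronic reaction energy and allow 0.3 kcal/mol (how far that range reaches from its median); it is the correction's spread that the margin measures: how accurate the reaction energy is at this level is another matter. On this step the coarser rule adds nothing: -39.0 kcal/mol against -36.8 kcal/mol computed, 2.2 kcal/mol apart, outside the coarser rule's margin of 1.8 kcal/mol. The class's rule, worked likewise: -39.0 kcal/mol plus 1.9 kcal/mol gives -37.1 kcal/mol, 0.3 kcal/mol from the computed -36.8 kcal/mol, inside the class's margin of 0.3 kcal/mol; on this step the class's rule is the closer of the two; since the class's margin is the longer side of the class's range, a step beyond the end nearer the median can still lie inside that margin. This step's electronic reaction energy is better taken from ωB97M-V/def2-TZVP, which on the same geometries gives -48.3 kcal/mol.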